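What happens when this diazo compound meets this alkyne, and how high is the barrier?

Good question, and we can take it slowly, beginning with what the drawing shows: `Clc1ccc([CH:9]=[N+:8]=[N-:3])cc1.N#CC[C:4]#[CH:7]>>N#CC[C:4]1=[CH:7][N:3]=[N:8][C@@H:9]1c1ccc(Cl)cc1`. On the left, C9 is the diazo carbon. It carries one hydrogen and a chlorophenyl ring, with the chlorine opposite C9, and a double bond joins it to N8. N8 carries the formal positive charge, and a second double bond joins it to the terminal N3, which carries the formal negative charge. In the alkyne, C7 is the terminal carbon and bears one hydrogen. C4 is the inner alkyne carbon; it bears a methylene group, and that methylene bears the cyano group.

On the right, C9 is bonded to C4 and N3 is bonded to C7: these two bonds form. C9-N8 drops to a single bond. C4-C7 is drawn triple on the left and double on the right. N3 and N8 stay joined, and C9 keeps its hydrogen. The product holds a five-membered ring, with the chlorophenyl ring on C9 and the methylene group on C4. The chlorine and the cyano group stand apart from the bonds that change.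

As drawn, from left to right, this step is a 1,3-dipolar cycloaddition of a diazo compound to an alkyne.

Before any number, a word on conventions: unless something else is named, an energy here is an electronic energy at B3LYP-D3(BJ)/def2-SVP in the gas phase and a barrier is counted from the complex of the two partners. For the bonds, the charges are IAO charges and the bond orders are of Wiberg's kind, in the IAO basis.

Now walk along the path from the reactant end. The atoms to watch are C9 and C4, and N3 and C7: how far apart do they stand? 3% of the way along the stretch of the path in which the bonds change, the electronic energy at B3LYP-D3(BJ)/def2-SVP in the gas phase lies 10.5 kcal/mol above the complex of the two partners; C9-C4 measures 2.62 Å (bond order 0.06), N3-C7 measures 2.54 Å (0.07).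

Where does the transition state lie? The transition state is reached at 33% of the stretch of the path in which the bonds change.

And how far have the bond changes come there? Judged by how far the bond changes have come at the transition state, 28% on average (under 40% early, over 60% late), the transition state is early; the per cent of the stretch says where it lies on the way, which is another measure.

How high does the transition state stand? The calculation finds an 18.5 kcal/mol barrier in electronic energy above the complex of the two partners at B3LYP-D3(BJ)/def2-SVP in the gas phase. Beside it stands a 20.6 kcal/mol barrier in electronic energy above the complex of the two partners at ωB97M-V/def2-TZVP//B3LYP-D3(BJ)/def2-SVP in the gas phase. The path has a single stage.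

Look again at C9-C4 and N3-C7, the two new bonds. 77% of the way along the stretch of the path in which the bonds change, the electronic energy at B3LYP-D3(BJ)/def2-SVP in the gas phase lies 12.6 kcal/mol below the complex of the two partners; C9-C4 measures 1.73 Å (bond order 0.85), N3-C7 measures 1.82 Å (0.80).

At 77% of that stretch the path is not yet at its end: the energy there lies 29.8 kcal/mol above the minimum at the product end of the path. In the calculation this step has a reaction energy that comes to -42.4 kcal/mol in electronic energy between the minima at the two ends of the path at B3LYP-D3(BJ)/def2-SVP in the gas phase.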